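`[CH:7]#[N+:6][CH2-:5].C[C:1](C(F)(F)F)=[O:4]`

As drawn, the carbonyl carbon C1 of the ketone carries a methyl group and a trifluoromethyl group beside its double bond to O4, while the two ends of the ylide are C7, with one hydrogen, and C5, with two hydrogens, and N6 stands between them. The step reads `[CH:7]#[N+:6][CH2-:5].C[C:1](C(F)(F)F)=[O:4]>>C[C@:1]1(C(F)(F)F)[CH:7]=[N:6][CH2:5][O:4]1`. As drawn, from left to right, this step is a 1,3-dipolar cycloaddition of a nitrile ylide to a carbonyl group. On the left stand two molecules. The ylide `[CH:7]#[N+:6][CH2-:5]` is a chain of three heavy atoms: C7 is the triple-bonded end, N6 carries a positive formal charge and C5 a negative one. The ketone `C[C:1](=[O:4])C(F)(F)F` is uncharged. On the right stands one molecule, `C[C@:1]1(C(F)(F)F)[CH:7]=[N:6][CH2:5][O:4]1`, a five-membered ring of three carbons, one nitrogen and one oxygen, drawn with no formal charges. The new bond C7-C1 forms between the triple-bonded end of the ylide and the carbonyl carbon. The new bond C5-O4 forms between the negatively charged end of the ylide and the carbonyl oxygen. C1-O4 drops to a single bond. The triple bond of the ylide is drawn as a double bond in the ring. No bond breaks as drawn. C1 is a stereocentre in the ring, drawn with one definite configuration. One set of geometries, optimised at B3LYP-D3(BJ)/def2-SVP, serves both levels; the energies are electronic, in the gas phase; each reaction energy is taken between the separate, relaxed molecules of the two sides. The reaction energy of this step is -53.3 kcal/mol at B3LYP/def2-SVP, -58.8 kcal/mol at B3LYP-D3(BJ)/def2-SVP; that is a shift of -5.5 kcal/mol. For this class (51 counted steps), the shift has a median of -7.0 kcal/mol, eight of ten from -8.4 kcal/mol to -4.8 kcal/mol; among those counted, this step lies inside that span. With a further step of this class in hand, the reaction energy at B3LYP-D3(BJ)/def2-SVP is estimated as the one at B3LYP/def2-SVP less 7.0 kcal/mol; 2.2 kcal/mol is the margin, as far as that span reaches from the median; such a margin covers the move from one level to the other and says nothing of the error left at the second. For this step the rule yields -53.3 kcal/mol less 7.0 kcal/mol, that is -60.3 kcal/mol, where B3LYP-D3(BJ)/def2-SVP gives -58.8 kcal/mol; the two values lie 1.5 kcal/mol apart, inside the margin.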